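`C[C:1](C)=[N+:9]=[N-:6].CC(=O)[C:5](C)=[CH2:3]`

You asked: when the group on C5 of the alkene changes, which other quantity changes along with the barrier?

Let us begin with the drawings. The diazo compound `C[C:1](C)=[N+:9]=[N-:6]` is the same in every member. Its carbon C1 bears two methyl groups and is bound to N9, and N9 is bound to the terminal N6. The alkene has a methylene end, C3, and a substituted end, C5. C5 always bears one methyl group plus the group that varies. The varied group sits directly on a reacting atom, one bond away from C3.

The acetyl member shows the whole change: `C[C:1](C)=[N+:9]=[N-:6].CC(=O)[C:5](C)=[CH2:3]>>CC(=O)[C@:5]1(C)[C:1](C)(C)[N:9]=[N:6][CH2:3]1`. Two new bonds form, C1-C5 and N6-C3. C5-C3 drops to a single bond, and C1-N9 drops to a single bond. The drawn product `CC(=O)[C@@:5]1(C)[CH2:3][N:6]=[N:9][C:1]1(C)C` holds a ring of five atoms: C1, N9, N6, C3 and C5. At the transition state of each member the reacting atoms form a ring of five atoms as well.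

Now the seven alkenes in turn: acetyl `[CH2:3]=[C:5](C)C(C)=O`, methoxy `[CH2:3]=[C:5](C)OC`, formyl `[CH2:3]=[C:5](C)C=O`, nitro `[CH2:3]=[C:5](C)[N+](=O)[O-]`, methylsulfonyl `[CH2:3]=[C:5](C)S(C)(=O)=O`, hydroxymethyl `[CH2:3]=[C:5](C)CO` and methyl `[CH2:3]=[C:5](C)C`. Sort them by the atom through which the varied group is joined to C5. In the acetyl and formyl members that atom is a carbonyl carbon. In the hydroxymethyl and methyl members it is a saturated carbon. The methoxy member joins C5 through oxygen, the nitro member through a positively charged nitrogen, and the methylsulfonyl member through sulfur.

Before any number, let us follow a forecaster who saw only these structures. From the structures one would expect the diazo compound to act as the nucleophilic partner, and the barrier should drop as the alkene grows poorer in electrons. The forecaster reasoned that formyl would give the lowest barrier because it is the smallest conjugating acceptor. The forecaster thought that acetyl would come next because its extra methyl group would add size near C5. The forecaster judged that nitro would follow because it would build charge in a poorly suited place. Methylsulfonyl was thought to fall behind these planar acceptors because it would activate only inductively and be large. The forecaster expected that methoxy would be the best of the remaining three because it could stabilise positive character at C5 and would be small. The forecaster thought that hydroxymethyl would follow as a weak neutral group, and it reasoned that methyl would give the highest barrier as a pure donor.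

Now the energies. Barriers are counted from the separated molecules; unless something else is named they are given in electronic energy, in the gas phase, at ωB97M-V/def2-TZVP//B3LYP-D3(BJ)/def2-SVP. The blind forecast that the barriers would rise in the order the formyl member, the acetyl member, the nitro member, the methylsulfonyl member, the methoxy member, the hydroxymethyl member and the methyl member does not hold: in rising order of the barrier in electronic energy above the separated molecules at ωB97M-V/def2-TZVP//B3LYP-D3(BJ)/def2-SVP in the gas phase: the nitro member, 6.7 kcal/mol, and the methylsulfonyl member, 7.0 kcal/mol, about the same; the formyl member, 9.9 kcal/mol, and the acetyl member, 10.3 kcal/mol, about the same; the hydroxymethyl member, 16.5 kcal/mol; the methyl member, 18.0 kcal/mol; the methoxy member, 20.5 kcal/mol. Across the seven alkenes the calculation gives a range of 13.8 kcal/mol between the lowest and the highest value of the barrier in electronic energy above the separated molecules at ωB97M-V/def2-TZVP//B3LYP-D3(BJ)/def2-SVP in the gas phase in the series.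

With the barriers in hand, we can look inside the transition states. The bond orders are of Wiberg's kind, in the IAO basis and the charges are IAO charges, at B3LYP-D3(BJ)/def2-SVP. Where on the path does the saddle point sit? The transition state is early in all seven members.

How far have the two new bonds come? C1-C5 has covered 37% of the way to its product bond order at the transition state of the methoxy member, and N6-C3 has covered 36% of the way to its product bond order. At the transition state of the methoxy member, C1-C5 and N6-C3 are about equally far along. Next, C1-C5 has covered 34% of the way to its product bond order at the transition state of the methyl member, and N6-C3 has covered 35% of the way to its product bond order. N6-C3 and C1-C5 are about equally far along at the transition state of the methyl member. For comparison, C1-C5 has covered 30% of the way to its product bond order at the transition state of the formyl member, and N6-C3 has covered 44% of the way to its product bond order. Alongside these, C1-C5 has covered 29% of the way to its product bond order at the transition state of the nitro member, and N6-C3 has covered 42% of the way to its product bond order. The optimised structures have C1-C5 measuring 2.28 Å at the transition state of the methoxy member and C1-C5 measuring 2.40 Å at the transition state of the nitro member.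

Now the charges, one atom at a time, starting at the diazo carbon. In rising order of the charge on C1 at the transition state: the methoxy member, 0.02 e, and the methyl member, 0.02 e, and the hydroxymethyl member, 0.03 e, about the same; the acetyl member, 0.06 e, and the formyl member, 0.06 e, and the methylsulfonyl member, 0.06 e, and the nitro member, 0.06 e, about the same.

Then comes the atom that carries the varied group. In rising order of the charge on C5 at the transition state: the methylsulfonyl member, -0.27 e; the acetyl member, -0.07 e, and the formyl member, -0.07 e, about the same; the hydroxymethyl member, -0.03 e; the methyl member, 0.00 e, and the nitro member, 0.00 e, about the same; the methoxy member, 0.18 e. Does the charge on C5 at the transition state go along with the barrier?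

Among the seven members, in fifteen of the eighteen pairs that differ in both, the lower barrier in electronic energy above the separated molecules at ωB97M-V/def2-TZVP//B3LYP-D3(BJ)/def2-SVP in the gas phase goes with the more negative charge on C5 at the transition state, in the other three with the more positive; in one further pair the barrier differs though that charge does not.

Next comes C3, the methylene end of the alkene. In rising order of the charge on C3 at the transition state: the methoxy member, -0.37 e; the hydroxymethyl member, -0.31 e, and the methyl member, -0.31 e, about the same; the methylsulfonyl member, -0.28 e, and the acetyl member, -0.27 e, and the nitro member, -0.27 e, and the formyl member, -0.26 e, about the same. And does the charge on C3 at the transition state go along with the barrier?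

Among the seven members, in every pair that differs in both, the lower barrier in electronic energy above the separated molecules at ωB97M-V/def2-TZVP//B3LYP-D3(BJ)/def2-SVP in the gas phase goes with the less negative charge on C3 at the transition state; in five further pairs the barrier differs though that charge does not.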